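Which groups sit on the reacting atoms? The reaction as drawn is `CC(N)[CH2:1][NH:2][CH:9](C)[CH:4](C)C>>C[C@H](N)/[CH:1]=[NH+:2]/[CH-:9]C.C[CH2:4]C`. The reactant, `CC(N)[CH2:1][NH:2][CH:9](C)[CH:4](C)C`, is a secondary amine, and its nitrogen N2 bears one hydrogen and two carbon chains. One chain begins at C1, a methylene carbon whose neighbour bears a methyl group and a primary amino group. The other begins at C9, which bears one hydrogen, one methyl group and C4. C4 is the methine carbon of an isopropyl group, with two methyl groups and one hydrogen of its own.

What changes in this step is this: a carbon-hydrogen bond forms, a carbon-carbon bond breaks, a carbon-hydrogen bond breaks and a carbon-nitrogen single bond becomes a double bond; the class of this step holds steps that start from one molecule, taken from two public data sets and computed anew, that share one pattern of such changes with it. The sorting looks at the changing bonds and at which of them share an atom, at nothing beyond in the molecule; the members hold up to 10 non-hydrogen atoms.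

Between which atoms do the bonds change? H1 is bonded to C1 in the reactant and to C4 in the products: C1-H1 breaks and C4-H1 forms. C9-C4 breaks in the same step, and it is the one carbon-carbon bond that changes. One molecule becomes two.

What ring do the reacting atoms make? At the saddle point C1, N2, C9, C4 and H1 form a ring of five atoms, with H1 between C4 and C1.

What is new in the products? C4, with its two methyl groups and the former H1, is now the central carbon of propane, `C[CH2:4]C`. The other product is `C[CH-:9]/[NH+:2]=[CH:1]/[C@H](C)N`. In it C1-N2 rises to a double bond, and C1 bears a single hydrogen. N2 bears a formal positive charge. C9 has lost C4 and bears a formal negative charge. These two formal charges stand on adjacent atoms, and the molecule as a whole is neutral.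

In this class one molecule passes through the saddle point; level, geometries and harmonic frequencies: B3LYP-D3(BJ)/def2-SVP; an ideal gas, 298.15 K, 1 atm; barriers count from the minimum at the reactant end of the path. Zero-point energy, thermal enthalpy and entropy all change on the way up; the first two changes, and minus the temperature times the third, make the electronic barrier a free energy of activation. This step's barrier is 74.7 kcal/mol in electronic energy and 68.4 kcal/mol in free energy: a correction of -6.3 kcal/mol. Taken alone the entropy term amounts to -1.0 kcal/mol; with one molecule, translation is kept and rotation nearly so, and what changes is vibration. 69 steps of the class are counted: their median correction is -6.3 kcal/mol, and four of five run from -7.3 kcal/mol to -4.1 kcal/mol; this step's correction lies inside that range. To estimate a further step of this class, take 6.3 kcal/mol off its electronic barrier and expect to be within 2.2 kcal/mol, as for at least four in five counted steps. Here: 74.7 kcal/mol less 6.3 kcal/mol leaves 68.4 kcal/mol, against 68.4 kcal/mol computed: 0.0 kcal/mol apart, inside the margin. On the same geometries the more reliable ωB97M-V/def2-TZVP gives this step an electronic barrier of 84.3 kcal/mol.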